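On the reacting atoms of `C/[N+:9]([CH2-:1])=[CH:6]/[C:8](C)=O.COC[C:7]#[C:5]C>>COC[C:7]1=[C:5](C)[C@H:6]([C:8](C)=O)[N:9](C)[CH2:1]1` the drawing shows an acetyl group at C6, with C8 as its carbonyl carbon, a methyl group at C5 and a methoxymethyl group at C7; the nitrogen N9 next to C6 bears a methyl group. As drawn, from left to right, this step is a 1,3-dipolar cycloaddition of an azomethine ylide to an alkyne. In the ylide `[CH2-:1]/[N+:9](C)=[CH:6]\[C:8](C)=O`, N9 carries the formal positive charge and a double bond to C6, and C1, a methylene end, carries the formal negative charge. The alkyne `C[C:5]#[C:7]COC` holds the triple bond between C5 and C7. Two bonds form, C6-C5 and C1-C7, and they close a five-membered ring of C1, N9, C6, C5 and C7 in the product `COC[C:7]1=[C:5](C)[C@H:6]([C:8](C)=O)[N:9](C)[CH2:1]1`. In this ring C5 and C7 are joined by a double bond, and N9 is neutral, with single bonds to C1, C6 and its methyl group. C6, bonded to C5, N9, C8 and a hydrogen, is a stereocentre, drawn as one configuration. The geometries are those optimised in the gas phase, and a solvent model enters by single-point energies on them; each barrier stands above the separated molecules; the barriers told here are electronic energies, all at B3LYP-D3(BJ)/def2-SVP. The barrier of this step is 3.2 kcal/mol in the gas phase, 4.5 kcal/mol in a conductor-like polarizable continuum model of toluene; the shift with the change of medium is +1.3 kcal/mol. Among the steps counted for the class, 208 in all, eight of ten shifts lie from +1.0 kcal/mol to +1.8 kcal/mol, around a median of +1.5 kcal/mol; this step, itself counted, lies within that span. Where a further step of this class comes in, its barrier in the gas phase plus 1.5 kcal/mol stands for the one in the conductor-like model of toluene, plus or minus 0.5 kcal/mol, the span's greatest distance from the median; no error of a continuum model is in that margin, only the spread of the shift. On the present step 3.2 kcal/mol plus 1.5 kcal/mol comes out at 4.7 kcal/mol; the calculation in the conductor-like model of toluene gives 4.5 kcal/mol; the two lie 0.2 kcal/mol apart, inside the margin; the barrier in the gas phase, left as it is, lies 1.3 kcal/mol from the value computed in the conductor-like model of toluene.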